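Take the reaction as drawn: `COC(=O)[c:6]1nc[cH:2][n:4][n:8]1.Br[C:1]#[CH:5]>>COC(=O)[c:6]1nc[cH:2][c:1](Br)[cH:5]1.[N:4]#[N:8]`. On the six-membered ring at the left, the ester group sits on C6, a carbon bonded to N8, while C2 carries a hydrogen and is bonded to N4. N4 and N8 are neighbours in that ring. On the alkyne, C1 carries the bromine and C5 carries a hydrogen. Reading across the arrow, C6-C5 forms and C2-C1 forms; C6-N8 breaks and N4-C2 breaks. N4 and N8 leave as `N#N`, and C1 and C5 become members of the ring of `COC(=O)[c:6]1[cH:5][c:1](Br)[cH:2]cn1`, with the bromine still on C1. That new six-membered ring holds one nitrogen.

As drawn, from left to right, this step is a Diels-Alder reaction of a triazine or pyridazine with an alkyne in which dinitrogen leaves in the same kinetic step. From the saddle point the path followed at this level leads down to the aromatic ring and dinitrogen and passes the bicyclic adduct's geometry without stopping at a minimum.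

The saddle point and the minima on both sides of it were optimised at B3LYP-D3(BJ)/def2-SVP, and every other level here is a single point on those structures. What does a change of level do to the barrier of this step? How high is that barrier at each level? And what of the reaction energy? Throughout, energies are given in electronic energy at B3LYP-D3(BJ)/def2-SVP in the gas phase, unless something else is named, and a barrier is counted from the separated molecules.

Four other levels stand beside the geometry's own. One of them shares its basis set, and that one comes first. Set against B3LYP-D3(BJ)/def2-SVP, PBE0-D3(BJ)/def2-SVP//B3LYP-D3(BJ)/def2-SVP lowers the barrier, counted from the separated molecules, by 2.6 kcal/mol, both in electronic energy in the gas phase. The remaining three share a basis set of their own and are taken one at a time. Set against B3LYP-D3(BJ)/def2-SVP, M06-2X/def2-TZVP//B3LYP-D3(BJ)/def2-SVP raises the barrier, counted from the separated molecules, by 4.6 kcal/mol, both in electronic energy in the gas phase. Next, set against B3LYP-D3(BJ)/def2-SVP, ωB97M-V/def2-TZVP//B3LYP-D3(BJ)/def2-SVP raises the barrier, counted from the separated molecules, by 3.7 kcal/mol, both in electronic energy in the gas phase. Then, set against B3LYP-D3(BJ)/def2-SVP, ωB97X-D/def2-TZVP//B3LYP-D3(BJ)/def2-SVP raises the barrier, counted from the separated molecules, by 7.1 kcal/mol, both in electronic energy in the gas phase.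

The barriers themselves come in the same order, opening with the geometry's own level. The calculation there gives an 18.2 kcal/mol barrier at B3LYP-D3(BJ)/def2-SVP in the gas phase, in electronic energy, above the separated molecules. The single point with the shared basis set yields a 15.6 kcal/mol barrier at PBE0-D3(BJ)/def2-SVP//B3LYP-D3(BJ)/def2-SVP in the gas phase, in electronic energy, above the separated molecules. Among the remaining three, the step has a 22.8 kcal/mol barrier at M06-2X/def2-TZVP//B3LYP-D3(BJ)/def2-SVP in the gas phase, in electronic energy, above the separated molecules. Next comes a 21.9 kcal/mol barrier at ωB97M-V/def2-TZVP//B3LYP-D3(BJ)/def2-SVP in the gas phase, in electronic energy, above the separated molecules. Then comes a 25.3 kcal/mol barrier at ωB97X-D/def2-TZVP//B3LYP-D3(BJ)/def2-SVP in the gas phase, in electronic energy, above the separated molecules.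

The reaction energies concern the two ends of the equation, the starting pair on one side and `COC(=O)c1cc(Br)ccn1` with `N#N` on the other. The geometry's own level yields a -111.2 kcal/mol reaction energy at B3LYP-D3(BJ)/def2-SVP in the gas phase, in electronic energy, between the separate, relaxed molecules of the two sides. The single point with the shared basis set gives a -112.4 kcal/mol reaction energy at PBE0-D3(BJ)/def2-SVP//B3LYP-D3(BJ)/def2-SVP in the gas phase, in electronic energy, between the separate, relaxed molecules of the two sides. In the same order as before, the step then has a -111.8 kcal/mol reaction energy at M06-2X/def2-TZVP//B3LYP-D3(BJ)/def2-SVP in the gas phase, in electronic energy, between the separate, relaxed molecules of the two sides. Next comes a -113.1 kcal/mol reaction energy at ωB97M-V/def2-TZVP//B3LYP-D3(BJ)/def2-SVP in the gas phase, in electronic energy, between the separate, relaxed molecules of the two sides. Then comes a -112.0 kcal/mol reaction energy at ωB97X-D/def2-TZVP//B3LYP-D3(BJ)/def2-SVP in the gas phase, in electronic energy, between the separate, relaxed molecules of the two sides.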